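Look first at what sits around the reacting atoms of this lactone, `CC(=O)[C:9]1=[CH:6][CH2:1][O:3][C:2](=O)[CH2:4]1`. An acetyl group stands on C9, and C9 carries the ring's double bond to C6. C2 is a carbonyl carbon: it keeps its own oxygen outside the ring and is bonded to the ring oxygen O3. The two methylene carbons flank this ester unit. C1 stands between C6 and O3, and C4 stands between C2 and C9. The ring has six atoms as drawn.

What has to happen to reach the products `[CH2:1]=[CH:6][C:9](=[CH2:4])C(C)=O` and `O=[C:2]=[O:3]`? You can read that off the drawings. Two bonds break, C4-C2 and C1-O3. C4-C9 rises to a double bond. C6-C1 rises to a double bond. O3-C2 rises to a double bond, and C9-C6 drops to a single bond. No hydrogen moves.

What would you expect from these structures alone? The forecaster pictured a six-electron cycloreversion that would run in one stage. It reasoned that stretching C1-O3 would build allylic character across C1, C6 and C9. The adjoining carbonyl should stabilise the oxygen end of that bond. It reasoned that C4-C2 would only be helped once the carbon dioxide fragment had started to form. The forecaster therefore expected C1-O3 to change before C4-C2. It reasoned that both bonds would have to be substantially broken before the diene and carbon dioxide gained their full stability. The saddle point should therefore lie roughly midway, in a central position. The forecaster also reasoned that conjugation of the acetyl group with the forming diene would keep the barrier toward the lower end.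

Now let us walk the path, and you need two conventions for that. What follows is electronic energy at B3LYP-D3(BJ)/def2-SVP in the gas phase wherever nothing else is named, with each barrier counted from the minimum at the reactant end of the path. For the bonds, by bond order is meant the Wiberg bond order in the IAO basis, by charge the IAO charge.

Keep your eye on the two bonds that break, C4-C2 and C1-O3, near the reactant end. In the calculation, 4% into the stretch of the path in which the bonds change, the electronic energy at B3LYP-D3(BJ)/def2-SVP in the gas phase stands at 14.6 kcal/mol above the minimum at the reactant end of the path; C4-C2 is 1.52 Å long (bond order 0.94), C1-O3 is 1.63 Å long (0.84).

Where does the transition state lie? The transition state lies at 51% of the stretch of the path in which the bonds change. The blind forecast that the transition state would be central holds: judged by how far the bond changes have come, the transition state is central.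

How high is that saddle point? The calculation arrives at a barrier in electronic energy above the minimum at the reactant end of the path at B3LYP-D3(BJ)/def2-SVP in the gas phase that comes to 40.6 kcal/mol. Right beside it stands a barrier in electronic energy above the minimum at the reactant end of the path at ωB97M-V/def2-TZVP//B3LYP-D3(BJ)/def2-SVP in the gas phase that comes to 46.0 kcal/mol. On the height, the blind forecast of 34.0 kcal/mol for the barrier in electronic energy above the minimum at the reactant end of the path at B3LYP-D3(BJ)/def2-SVP in the gas phase was 6.6 kcal/mol too low.

How many stages do you count along the way? The blind forecast that the path would run in one stage holds: the path has a single stage.

Do the two bonds change together, or one after the other? Take each bond in turn. C1-O3 is half changed at 41% of the stretch of the path in which the bonds change, and C4-C2 is half changed at 60% of that stretch. At the saddle point itself, the comparison runs this way: at the transition state, C4-C2 is less advanced than C1-O3. As for the sequence, the blind forecast that C1-O3 would change before C4-C2 along the path holds: along the path C1-O3 changes before C4-C2.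

Now follow the same two bonds onto the product side of the saddle point. There, 76% into the stretch of the path in which the bonds change, the electronic energy at B3LYP-D3(BJ)/def2-SVP in the gas phase stands at 31.4 kcal/mol above the minimum at the reactant end of the path; C4-C2 is 2.05 Å long (bond order 0.26), C1-O3 is 2.36 Å long (0.07).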